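`O=[S@@:5]1[CH2:7][CH:1]=[CH:4][CH2:8][O:2]1`

What does a methoxy group on C1 do to the step in which a six-membered ring containing sulfur and oxygen loses sulfur dioxide and releases a diene?

In the parent ring `O=[S@@:5]1[CH2:7][CH:1]=[CH:4][CH2:8][O:2]1`, the atoms run S5, C7, C1, C4, C8, O2 and back to S5, with a double bond between C1 and C4. C1 carries a hydrogen atom there. In `CO[C:1]1=[CH:4][CH2:8][O:2][S@@:5](=O)[CH2:7]1`, the same atom carries a methoxy group, and nothing else is changed. The reaction is `CO[C:1]1=[CH:4][CH2:8][O:2][S@@:5](=O)[CH2:7]1>>CO[C:1]([CH:4]=[CH2:8])=[CH2:7].O=[S:5]=[O:2]`. C7-S5 breaks and C8-O2 breaks. C7-C1 rises to a double bond, C4-C8 rises to a double bond, and O2-S5 rises to a double bond, while C1-C4 drops to a single bond. The varied group therefore stands directly on a reacting atom, which is bonded to both C7 and C4.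

From the structures one would expect charge to separate as C7 parts from sulfur, with the sulfur dioxide unit taking electron density and the allylic stretch C7-C1-C4 turning electron poor. The forecaster reasoned that a methoxy group on C1 would donate its oxygen lone pair into that region. The forecaster judged that the group would be a vinyl ether in both reactant and product, with comparable stabilisation on either side. The forecaster thought that the transition state would gain extra stabilisation, with its polar character greatest there. The forecaster expected the methoxy member to have the lower barrier, and it guessed a size for the gap between the two.

Energies are given in electronic energy at ωB97M-V/def2-TZVP//B3LYP-D3(BJ)/def2-SVP in the gas phase, unless something else is named, and a barrier is counted from the reactant at its lowest located minimum. Each member's transition state is the exo one; the endo paths are not compared here. The blind forecast that the methoxy member would have the lower barrier holds: the barrier in electronic energy above the reactant at its lowest located minimum at ωB97M-V/def2-TZVP//B3LYP-D3(BJ)/def2-SVP in the gas phase for the hydrogen member, 27.0 kcal/mol, is higher than that for the methoxy member, 24.1 kcal/mol. On the size of the effect, the blind forecast of 2.0 kcal/mol for the gap by which the methoxy member would lie below the other, both barriers taken in electronic energy above the reactant at its lowest located minimum at ωB97M-V/def2-TZVP//B3LYP-D3(BJ)/def2-SVP in the gas phase, came out 0.9 kcal/mol too small, which counts as a hit. From the hydrogen member to the methoxy member, the barrier in electronic energy above the reactant at its lowest located minimum at ωB97M-V/def2-TZVP//B3LYP-D3(BJ)/def2-SVP in the gas phase of the methoxy member lies 2.9 kcal/mol below that of the hydrogen member. The pair can be set side by side once more, and the barrier in electronic energy above the reactant at its lowest located minimum at B3LYP-D3(BJ)/def2-SVP in the gas phase for the methoxy member, 19.8 kcal/mol, is lower than that for the hydrogen member, 21.2 kcal/mol.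

Now the transition states. By bond order is meant the Wiberg bond order in the IAO basis, by charge the IAO charge, at B3LYP-D3(BJ)/def2-SVP. C1 is bonded to C7. The bond to ask about now is C7-S5. C7-S5 at the transition state of the hydrogen member, 2.35 Å, is longer than that bond at the transition state of the methoxy member, 2.21 Å. Staying with C7, the charge on C7 at the transition state of the methoxy member, -0.43 e, is more negative than that at the transition state of the hydrogen member, -0.35 e.

The other breaking bond is C8-O2. C8 is joined to C4, two bonds away from C1. The two members are about the same in the C8-O2 distance, the charge on C8 and the charge on S5, all at the transition state. Inside the hydrogen member, at the transition state of the hydrogen member, C8-O2 and C7-S5 are about equally far along. For the oxygen that departs from C8, the calculation has -0.68 e on O2 at the transition state of the methoxy member and -0.66 e on O2 at the transition state of the hydrogen member.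

Along the path, the transition state is central in both members. Where the step ends, the reaction energy in electronic energy between the separate, relaxed molecules of the two sides at ωB97M-V/def2-TZVP//B3LYP-D3(BJ)/def2-SVP in the gas phase for the hydrogen member, 8.8 kcal/mol, and that for the methoxy member, 8.7 kcal/mol, are about the same.

Does the C7-S5 distance at the transition state go along with the barrier here?

In this pair the lower barrier in electronic energy above the reactant at its lowest located minimum at ωB97M-V/def2-TZVP//B3LYP-D3(BJ)/def2-SVP in the gas phase goes with the shorter C7-S5 distance at the transition state.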